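What do people mean by "the barrier" of this step, when I keep meeting several different numbers for one and the same saddle point?

Start with the bonds in `Fc1ccccc1[C:3]#[N+:6][S-:5].Cl[C:4]#[CH:1]>>Fc1ccccc1-[c:3]1[n:6][s:5][c:4](Cl)[cH:1]1`: C3-C1 and S5-C4 are the two that have to form, and nothing breaks as drawn. C3-N6 and C1-C4 are triple bonds on the left. On the right both stand as ring bonds, and their order goes down. C3 keeps its fluorinated ring, C4 keeps its chlorine, and S5 stays on N6. The product holds a five-membered ring.

As drawn, from left to right, this step is a 1,3-dipolar cycloaddition of a nitrile sulfide to an alkyne.

That gives us the two ends of the path, and a saddle point lies between them. So let us ask three plain questions. How high is that saddle point? From where do we count it? And does the number move once the energy method changes while the structures stay put?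

We need one convention to begin with: energies are given in electronic energy at ωB97M-V/def2-TZVP//B3LYP-D3(BJ)/def2-SVP in the gas phase, unless something else is named, and a barrier is counted from the separated molecules. The calculation gives this step a barrier of 12.9 kcal/mol in electronic energy above the separated molecules at ωB97M-V/def2-TZVP//B3LYP-D3(BJ)/def2-SVP in the gas phase.

Now for the starting point. Two partners can also settle into a complex on their way in, and that minimum offers a second place to count from. Taken from there, the same saddle point carries a barrier of 16.5 kcal/mol in electronic energy above the complex of the two partners at ωB97M-V/def2-TZVP//B3LYP-D3(BJ)/def2-SVP in the gas phase.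

The distance between those two starting points has a figure of its own at the level that produced the geometries. Counted from the complex of the two partners the barrier in electronic energy at B3LYP-D3(BJ)/def2-SVP in the gas phase is 5.2 kcal/mol higher than counted from the separated molecules. The depth of the complex is no sharp number here: in a double-zeta basis close partners borrow each other's basis functions, and that lowers both the complex and the transition state by a few kcal/mol against the separated molecules.

Let us leave the starting point there and turn to the level of theory. Hold every structure still and change the energy method alone. Keeping the structures of the saddle point and of the minima on both sides as B3LYP-D3(BJ)/def2-SVP gave them, the barrier in electronic energy above the separated molecules in the gas phase is 8.5 kcal/mol at B3LYP-D3(BJ)/def2-SVP, 10.9 kcal/mol at B3LYP-D3(BJ)/def2-TZVP, 12.4 kcal/mol at M06-2X/6-31G(d), 8.3 kcal/mol at PBE0-D3(BJ)/def2-SVP and 12.9 kcal/mol at ωB97M-V/def2-TZVP.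

Each of these can also be set against the level of the geometries, one at a time. To begin with, set against B3LYP-D3(BJ)/def2-SVP, B3LYP-D3(BJ)/def2-TZVP//B3LYP-D3(BJ)/def2-SVP raises the barrier, counted from the separated molecules, by 2.4 kcal/mol, both in electronic energy in the gas phase. Next, set against B3LYP-D3(BJ)/def2-SVP, M06-2X/6-31G(d)//B3LYP-D3(BJ)/def2-SVP raises the barrier, counted from the separated molecules, by 3.9 kcal/mol, both in electronic energy in the gas phase. Then, set against B3LYP-D3(BJ)/def2-SVP, PBE0-D3(BJ)/def2-SVP//B3LYP-D3(BJ)/def2-SVP moves the barrier, counted from the separated molecules, by 0.2 kcal/mol, which counts as about the same, both in electronic energy in the gas phase.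

The medium is the remaining thing to vary on this saddle point, and each of two solvents comes with two continuum models. For the first solvent, going from the gas phase to a conductor-like polarizable continuum model of acetonitrile at B3LYP-D3(BJ)/def2-SVP, in electronic energy, raises the barrier, counted from the separated molecules, by 2.4 kcal/mol. With its second model, going from the gas phase to the SMD (solvation model based on density) continuum model of acetonitrile at B3LYP-D3(BJ)/def2-SVP, in electronic energy, raises the barrier, counted from the separated molecules, by 2.0 kcal/mol. Turning to the other solvent, going from the gas phase to a conductor-like polarizable continuum model of toluene at B3LYP-D3(BJ)/def2-SVP, in electronic energy, raises the barrier, counted from the separated molecules, by 1.2 kcal/mol. Its second model completes the set: going from the gas phase to the SMD (solvation model based on density) continuum model of toluene at B3LYP-D3(BJ)/def2-SVP, in electronic energy, raises the barrier, counted from the separated molecules, by 1.4 kcal/mol.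

Where does the step lead, once the ring has closed? The step has a -80.0 kcal/mol reaction energy in electronic energy between the minima at the two ends of the path at B3LYP-D3(BJ)/def2-SVP in the gas phase. It also has a -88.0 kcal/mol reaction energy in electronic energy between the minima at the two ends of the path at ωB97M-V/def2-TZVP//B3LYP-D3(BJ)/def2-SVP in the gas phase.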